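At the reactant end of the path, before any bond has started to change, a single molecule is present: `O=C1CC=C[C@H](C(=O)C(F)(F)F)O1`. With its reacting atoms labelled, the whole step is drawn as `O=C(C(F)(F)F)[C@H:1]1[CH:3]=[CH:7][CH2:2][C:4](=O)[O:8]1>>O=[C:4]=[O:8].O=C(C(F)(F)F)/[CH:1]=[CH:3]\[CH:7]=[CH2:2]`. As drawn, from left to right, this step is a retro-hetero-Diels-Alder loss of carbon dioxide from a 3,6-dihydro-2-pyranone to a diene.

The reactant is a six-membered ring of five carbons and one oxygen. Going round the ring, the atoms are C1, C3, C7, C2, C4 and O8, and O8 is bonded back to C1. C3 and C7 carry one hydrogen each and are joined by the only carbon-carbon double bond of the ring. C2 is a methylene group lying between C7 and C4. C4 is the carbonyl carbon of the ester group: it carries an unlabelled oxygen outside the ring and is singly bonded to O8 and to C2. C1 is the one stereocentre of the molecule. It carries one hydrogen and, outside the ring, a trifluoroacetyl group, a ketone carbonyl whose carbon bears a trifluoromethyl group. That group therefore stands on a carbon of the breaking C1-O8 bond and next to C3.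

All six bonds of the ring change. Two of them break, C2-C4 and C1-O8, and no new bond forms between atoms that were apart. Cutting these two divides the ring into two fragments: C4 with its two oxygens, and the four-carbon chain C1, C3, C7, C2. In the smaller fragment, O8-C4 rises to a double bond, which gives carbon dioxide, `O=C=O`. In the chain, C3-C1 rises to a double bond, C2-C7 rises to a double bond, and C7-C3 drops to a single bond. The chain leaves as the diene `[CH2:2]=[CH:7]/[CH:3]=[CH:1]\C(=O)C(F)(F)F`, with C2 as its methylene end and with the trifluoroacetyl group on C1 at the other end. As drawn, that group and C7 stand cis on the C1-C3 double bond. No hydrogen moves: C1, C3 and C7 carry one each on both sides of the arrow, and C2 carries two. The trifluoroacetyl group stays whole on C1, whose stereocentre is gone in the diene. In the transition state of this step, the carbonyl of the trifluoroacetyl group is s-cis to the forming C1-C3 double bond.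

At B3LYP-D3(BJ)/def2-SVP in the gas phase: electronic energies, counted from the minimum at the reactant end of the path; a bond's progress is the share made of its change in Wiberg bond order between the path's two ends. This step's barrier is 41.7 kcal/mol and its reaction energy -6.0 kcal/mol. The saddle point has C2-C4 at 1.73 Å (bond order 0.66) and C1-O8 at 2.20 Å (bond order 0.26). The 409 steps of its class, computed alike, have a median of 53% for how far the two breaking bonds have come at the saddle point, and eight of ten lie between 50% and 56%; here it is 52% on the mean: this step lies inside that span. Cut in two at their median reaction energy, -0.4 kcal/mol, these steps stand so: the half with the lower reaction energies has its saddle points at a median of 53%, the other half at 54%: within a point of each other: in this class the two halves do not part; this step is of the half with the lower reaction energies. Three classes, computed alike and ordered by their median reaction energies, each with that median and, behind it, the median of how far the bonds have come at its saddle points: a 1,3-dipolar cycloaddition of an azomethine ylide to an alkene, 258 steps: -43.0 kcal/mol, 27%; a transfer of two hydrogens from formic acid to an imine, drawn as one step, 37 steps: -17.3 kcal/mol, 50%; this step's class, 409 steps: -0.4 kcal/mol, 53%. Of every 100 steps of this step's class 0 have the bond in C2-C4's place further along at the saddle point, 100 the one in C1-O8's place, and in 0 the two are level or no call can be made; in this step C1-O8 is the further along. In this step's class the bonds have come within 3 points of the class's median in eight of ten or more of the steps: so much to allow for on a next step of the class. With the geometries unchanged, a better level, ωB97M-V/def2-TZVP, gives this step a barrier of 49.9 kcal/mol. At ωB97M-V/def2-TZVP the median reaction energy for the 1,3-dipolar cycloaddition of an azomethine ylide to an alkene would be about -52 kcal/mol in place of -43.0 kcal/mol.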